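The reaction as drawn is `C[S@:4](=[O:6])[C@:7]1(c2cccnc2)CCC[CH2:9]1>>C[S:4][OH:6].c1cncc([C:7]2=[CH:9]CCC2)c1`. As drawn, from left to right, this step is a sulfoxide syn elimination. In the reactant, the sulfur S4 carries a methyl group and the oxygen O6, and its third substituent is the ring carbon C7. C7 belongs to a saturated carbocycle and also bears a pyridyl group. Next to C7 in that ring stands C9, a methylene carbon, and H9 is one of its two hydrogens. S4 is drawn as a stereocentre. Two bonds break, H9-C9 and C7-S4, and one forms, H9-O6. H9 passes from C9 to O6, C9-C7 rises to a double bond, and S4-O6 drops to a single bond. One product is `C[S:4][OH:6]`, in which S4 carries the methyl group and O6, and O6 bears the former H9. The other product is `[CH:9]1=[C:7](c2cccnc2)CCC1`, a cycloalkene in which C7 bears the pyridyl group and C9 is the other alkene carbon. Every structure stays as optimised in the gas phase; a solvent model changes the energy alone; one level serves throughout, B3LYP-D3(BJ)/def2-SVP, and the energies are electronic; as its zero a barrier has the reactant at its lowest located minimum. This step has a barrier of 21.3 kcal/mol in the gas phase and one of 22.3 kcal/mol in a conductor-like polarizable continuum model of toluene: the change of medium shifts the barrier by +1.0 kcal/mol. Taking the 106 counted steps of the class together, the median shift of the barrier is +1.1 kcal/mol; eight of ten lie between +0.4 kcal/mol and +1.6 kcal/mol; this step is one of the counted; it lies within that span. Should a further step of the class come up, add 1.1 kcal/mol to the value in the gas phase, and the result estimates that step's barrier in the conductor-like model of toluene, the margin being 0.7 kcal/mol, the span's greatest distance from the median; the margin tells how well the one medium's barrier can stand in for the other's, nothing on the continuum model's accuracy; the margin of this class is larger than half of its median shift (0.7 kcal/mol against 1.1 kcal/mol): in eight of ten counted steps the barrier shifts the same way, by +0.4 kcal/mol at one end and +1.6 kcal/mol at the other. Carried out on this step, the rule gives 21.3 kcal/mol plus 1.1 kcal/mol, that is 22.4 kcal/mol, and the calculation in the conductor-like model of toluene has 22.3 kcal/mol; the gap, 0.1 kcal/mol, lies inside the margin; the barrier in the gas phase, left as it is, lies 1.0 kcal/mol from the value computed in the conductor-like model of toluene. This step's gas-phase barrier is better taken from ωB97M-V/def2-TZVP, which on the same geometries gives 36.1 kcal/mol.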